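`CCC(=O)[C:5]1=[CH:4][O:9][C:8]1(C)C>>CCC(=O)[C:5]([CH:4]=[O:9])=[C:8](C)C`

`C[C:8]1(C)[O:9][CH:4]=[C:5]1Br>>C[C:8](C)=[C:5](Br)[CH:4]=[O:9]`

The pair shown is made of two reactions of a single class: from left to right as drawn, a four-electron ring opening of a 2H-oxete each time.

Both the propanoyl member and the bromo member start from the same four-membered ring, made of C4, C5, C8 and O9, with a double bond between C4 and C5, a hydrogen on C4 and two methyl groups on C8. Each right-hand side is an open chain in which that ring is gone. The drawing shows one bond lost and none formed between atoms that were unbonded on the left-hand side: O9-C8 breaks, and this opens the ring. O9-C4 rises to a double bond, and C4 becomes the carbon of an aldehyde group. C5-C8 rises to a double bond, with the two methyl groups now on its C8 end. C4-C5 drops to a single bond. The one group that is changed stands on C5: the propanoyl member carries a propanoyl group there, joined through its carbonyl carbon, and the bromo member carries a bromine atom. On each side of each reaction that group sits on C5, an atom whose bonds change, as C4-C5 and C5-C8 both end there. The breaking bond O9-C8 stands next to it, through C8.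

The same structures, optimised at B3LYP-D3(BJ)/def2-SVP, are used for both kinds of energy, and the harmonic frequencies come from that level; which member has the lower, that is the more negative, reaction energy is said only for differences above 1.0 kcal/mol; what is compared throughout is the reaction energy at B3LYP-D3(BJ)/def2-SVP in the gas phase; a reaction energy is, for both members, the difference between the reactant and the product, each at its lowest located minimum, left-hand side subtracted from right-hand side; in the free energies the temperature is 298.15 K and each molecule is an ideal gas at 1 atm.

In electronic energy the reaction energy of the propanoyl member is -16.0 kcal/mol and that of the bromo member -26.1 kcal/mol; the two differ by 10.1 kcal/mol, with the bromo member the lower.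

For the reaction energy in free energy the calculation returns -17.7 kcal/mol for the propanoyl member and -28.3 kcal/mol for the bromo member; the two differ by 10.6 kcal/mol, with the bromo member the lower.

Run the bromo member's reaction forwards and the propanoyl member's backwards, on paper: the energy of that exchange is the bromo member's reaction energy less the propanoyl member's.

As the kind of energy changes, the propanoyl member's reaction energy shifts by -1.7 kcal/mol, the bromo member's by -2.2 kcal/mol; with its sign, the difference is -10.1 kcal/mol before and -10.6 kcal/mol after the change, 0.5 kcal/mol apart.

For this class the count runs over 368 pairs, which draw on 264 reactions: the median shift of a reaction energy is 1.4 kcal/mol in size, the median change of a difference 0.4 kcal/mol; eight in ten differences change by 0.7 kcal/mol or less; a lower member can be named in electronic energy in 303 pairs: in free energy the same member is lower in 290, the other in none, and the call is too close in 13; this pair was itself counted.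

On a further pair from this class, the difference in electronic energy is kept as the estimate in free energy, with 0.7 kcal/mol either way covering eight cases out of ten; in 290 of the 303 ranked pairs the lower member stays the same; for a single reaction energy the median shift is 1.4 kcal/mol, two times the difference's 0.4 kcal/mol or more; the counts compare one setting with the other and give no verdict on the harmonic treatment.

Carried over unchanged, this pair's difference would be off by 0.5 kcal/mol, within the 0.7 kcal/mol allowed; the ranking is the same both times: the bromo member lies lower in electronic energy and in free energy.

How often such an estimate holds was counted on some computed cases of the class; for further cases it may hold less often.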